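`C[Si](C)(C)C[C:7]1=[C:6](C)[CH2:8][N:3]=[N:4][CH2:5]1>>C[Si](C)(C)C[C:7]([C:6](C)=[CH2:8])=[CH2:5].[N:4]#[N:3]`

`C[C:6]1=[C:7](F)[CH2:5][N:4]=[N:3][CH2:8]1>>C[C:6]([C:7](F)=[CH2:5])=[CH2:8].[N:4]#[N:3]`

Each of the two reactions drawn here, read from left to right, is a retro-Diels-Alder loss of dinitrogen from a 3,6-dihydropyridazine to a diene.

Same in both reactions: the reactant is a six-membered ring with two neighbouring nitrogens joined by a double bond, two methylene carbons each bonded to one of those nitrogens, and two further carbons joined by a ring double bond. The labels carry across the pair. N3 and N4 are the nitrogens, C8 and C5 the methylene carbons, C6 and C7 the alkene carbons, and C6 carries a methyl group in both members. Two bonds break, C5-N4 and C8-N3, and no bond forms between atoms that were unbonded. The other changes sit on bonds already there: C5-C7 rises to a double bond, C6-C8 rises to a double bond, N3-N4 rises to a triple bond, and C7-C6 drops to a single bond. The one thing changed is the group on C7. In the fluoro member, C7 carries a fluorine atom; in the (trimethylsilyl)methyl member, it carries a methylene bonded to a silicon with three methyl groups. C7 is on neither breaking bond but next to one, bonded directly to C5. The products are dinitrogen, from N3 and N4, and an open-chain diene with C5 and C8 as its terminal methylene carbons, the methyl group on C6 and the varied group on C7.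

The geometries come from B3LYP-D3(BJ)/def2-SVP for both levels; which barrier is the lower is said only for gaps over 1.0 kcal/mol; the barriers are told in electronic energy, in the gas phase; the two barriers have one kind of zero: the reactant at its lowest located minimum.

At B3LYP-D3(BJ)/def2-SVP one finds a barrier of 12.5 kcal/mol for the (trimethylsilyl)methyl member and of 10.7 kcal/mol for the fluoro member: the fluoro member has the lower one, by 1.8 kcal/mol.

The (trimethylsilyl)methyl member comes to a barrier of 15.6 kcal/mol at ωB97M-V/def2-TZVP, the fluoro member to one of 13.7 kcal/mol: the two lie 1.9 kcal/mol apart, and the fluoro member has the lower barrier.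

The barriers move by +3.1 kcal/mol for the (trimethylsilyl)methyl member and by +3.0 kcal/mol for the fluoro member between B3LYP-D3(BJ)/def2-SVP and ωB97M-V/def2-TZVP; the fluoro member's barrier less the (trimethylsilyl)methyl member's makes a gap of -1.8 kcal/mol before the change and of -1.9 kcal/mol after, a move of 0.1 kcal/mol.

For the 315 pairs counted in this class, which 253 reactions make up, barriers move by 3.4 kcal/mol in the median, gaps by 0.4 kcal/mol, each taken without its sign; in eight of ten pairs the gap moves by 0.8 kcal/mol at most; of the 144 pairs whose gap is called at B3LYP-D3(BJ)/def2-SVP, the order is kept at ωB97M-V/def2-TZVP by 120, turned round by none and too close to call for 24; this pair is one of those counted.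

Should a further pair of this class come up, the gap at ωB97M-V/def2-TZVP is estimated as the gap at B3LYP-D3(BJ)/def2-SVP, plus or minus 0.8 kcal/mol in eight cases of ten; the barriers themselves move at least twice as far: 3.4 kcal/mol in the median against 0.4 kcal/mol; none of these numbers says how accurate either level is.

This pair's own move of the gap, 0.1 kcal/mol, lies within the 0.8 kcal/mol of eight in ten; and the order stands: the lower barrier is the fluoro member's at B3LYP-D3(BJ)/def2-SVP and at ωB97M-V/def2-TZVP.

How often such an estimate holds was counted on some computed cases of the class; for further cases it may hold less often.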